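Bonds to make and break, read off `C[CH:4]1CNC(=O)[CH:6]1[C-:2]=[NH2+:8]>>C[CH:4]1CNC(=O)[CH:6]=[C:2]1[NH2:8]`: C4-C2 is the one to make, C4-C6 the one to break. In this step, as in every member of its class, a carbon-carbon bond forms, a carbon-carbon bond breaks, a carbon-carbon single bond becomes a double bond and a carbon-nitrogen double bond becomes a single bond; the members are steps that start from one molecule, all from a public data set and recomputed here. In the steps of one class the same bonds change and the same ones share an atom; the members have at most 10 non-hydrogen atoms.

The reactant is a five-membered ring amide: C4, a methylene carbon, the ring nitrogen with its hydrogen, the carbonyl carbon and C6, which is bonded back to C4. C4 carries a methyl group and one hydrogen. C6 carries one hydrogen and, outside the ring, C2. C2 has no hydrogen and just two neighbours, C6 and N8, and bears a formal negative charge. N8 is doubly bonded to C2, carries two hydrogens and bears a formal positive charge. C4 and C2 are both neighbours of C6, so the ring carbon C4 passes from C6 to C2. In the product the ring has six members, with C2 and C6 both in it. C2-C6 rises to a double bond and C2-N8 drops to a single bond, which leaves an amino group on C2. Both formal charges are gone.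

Both barriers are electronic energies in the gas phase, counted from the minimum at the reactant end of the path, on geometries from B3LYP-D3(BJ)/def2-SVP. This step's barrier is 41.2 kcal/mol at B3LYP/def2-SVP and 41.1 kcal/mol at B3LYP-D3(BJ)/def2-SVP: it moves by -0.1 kcal/mol. Of its class 137 steps are computed alike: for them that move has a median of +0.2 kcal/mol, and eight of ten lie between -0.4 kcal/mol and +0.6 kcal/mol: this step lies inside that span. A small median move, +0.2 kcal/mol: the allowance is what to mind; the barrier at B3LYP-D3(BJ)/def2-SVP of a next step computed alike is estimated by its barrier at B3LYP/def2-SVP with the class's median added, give or take 0.6 kcal/mol: of the steps counted, eight of ten or more bear that out. With nothing added this step's barriers at B3LYP/def2-SVP and at B3LYP-D3(BJ)/def2-SVP lie 0.1 kcal/mol apart; once the median is added the distance is 0.3 kcal/mol (the sum: 41.4 kcal/mol): within the allowance; for this one step adding the median widens the miss. The 137 steps counted include this step.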